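Seeing `c1ccccc1[C@]1(c2[c:6]([O-:8])cccc2)c2c(NC1=O)cccc2.[Br:1][CH2:2]C=C>>c1cc2[C@](c3[c:6](cccc3)[O:8][CH2:2]C=C)(C(Nc2cc1)=O)c1ccccc1.[Br-:1]`, the forecaster reasoned that O8 should attack C2 from the back and that bromide should leave from C2. What happens here is a displacement of halide from an alkyl halide by an aryloxide. As drawn, the substrate is an anion with a five-membered lactam ring fused to a benzene ring, and its quaternary ring carbon carries a phenyl group and the aryloxide ring. O8 is bonded to C6 of that aryloxide ring and bears the negative charge. The allyl bromide carries a vinyl group on its methylene carbon C2, which holds Br1. Two bonds change in the drawing: O8-C2 forms and C2-Br1 breaks.

The forecaster assumed that the charge on O8 would be spread into the aromatic ring. The forecaster reasoned that the partners would collect their electrostatic attraction before the climb, and that the barrier would stay clearly positive. The vinyl group was thought to help, since its pi system should overlap with the p-like orbital developing at C2. The forecaster judged that the quaternary carbon near O8 would cost little, since C2 would be an unhindered methylene. The amide group might stabilise the anion slightly, and that should raise the barrier a little. The loss of low-frequency motion should put the free energy barrier only slightly above the electronic one. The forecaster expected an exothermic step, since a strongly basic oxygen anion would give way to weakly basic bromide. The transition state should therefore be somewhat early to central, with the carbon-bromine bond stretched and the forming carbon-oxygen bond long.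

Energies and geometries were taken from OrbMol v2 (a neural network potential). The measure is gas-phase free energy (Grimme's treatment of low modes, at 298 K and 1 atm), from the partners' complex, except where stated. The step has a 14.3 kcal/mol barrier. The blind guess of 13.0 kcal/mol for the barrier was 1.3 kcal/mol too low. GFN2-xTB gave the Wiberg bond orders and the charges. The saddle point shows O8-C2 with a bond order of 0.29 at the saddle and C2-Br1 with a bond order of 0.49, beside C6-O8 with a bond order of 1.30. On the charges, the substrate has given up charge at the saddle point, and the allyl bromide has taken up charge at the saddle point. The bond to bromine comes next: the reactant has C2-Br1 at 1.97 Å at the path's start, and the saddle point has a C2-Br1 distance of 2.42 Å in the transition state. The forecast of 2.38 Å for C2-Br1 ended up 0.04 Å too short. For the new carbon-oxygen bond, the product has O8-C2 at 1.44 Å at the path's product end, and the saddle point has O8-C2 at 2.08 Å in the transition structure. The guess of 2.03 Å for O8-C2 came out 0.05 Å too short. The barrier comes from a single initial conformer. The potential approximates ωB97M-V/def2-TZVPD.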